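Student: How high is the barrier when these two molecules close a ring, and how far apart are the reacting carbons at the top of it?

Let me begin where a forecaster began who had only the drawings to look at. The forecaster thought at once of a three-atom unit adding across a double bond, with both new bonds made in a single event. Here are the molecules: partner A is `[CH:3]#[N+:8][CH2-:9]`, which bears C3, N8 and C9, and partner B is `C/[CH:6]=[CH:2]/C(F)(F)F`, which bears C2 and C6. In partner A the atoms C3, N8 and C9 stand in a row, with a formal positive charge on N8 and a formal negative charge on C9. In partner B the atom C2 carries the trifluoromethyl group and C6 carries the methyl group. The bond C3-C2 forms, the bond C9-C6 forms, and the product `C[C@H]1CN=C[C@@H]1C(F)(F)F` is a five-membered ring.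

On the lengths, the forecaster reasoned that the methylene end of partner A would be the nucleophilic end, probably mistakenly, since in a simple nitrile ylide like this one that role usually falls to the other carbon, C3. It thought that the empty orbital of partner B would weigh heaviest on the carbon remote from the trifluoromethyl group. The contact of C9 with C6 was therefore expected to be the closer one at the saddle point, and the contact of C3 with C2 was expected to stay the longer one.

On the height, the forecaster argued that an unstabilised three-atom unit meeting an activated alkene should pay a low price. It expected the methyl group on C6 and the trans arrangement to add something to that price. Since ring closure should release a great deal of energy, the forecaster pictured a saddle point early on the path, and it expected both new bonds to be long there compared with finished single bonds.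

Now to the calculation, beginning with geometry. The optimised saddle point has C3-C2 at 2.43 Å at the transition state. On this distance, the forecast of 2.45 Å for C3-C2 was 0.02 Å too long, which counts as a hit. For scale, the finished ring has C3-C2 at 1.52 Å at the product end of the path. The other contact comes next, and the same structure shows C9-C6 at 2.46 Å at the transition state. The forecast of 2.22 Å for C9-C6 was 0.24 Å too short. In the ring itself one finds C9-C6 at 1.55 Å at the product end of the path.

Lengths are one way of asking how far a bond has come, and bond orders are another. A word on definitions: the bond orders are of Wiberg's kind, in the IAO basis and the charges are IAO charges, at B3LYP-D3(BJ)/def2-SVP. Counted in this way, the bond order of C3-C2 at the transition state, 0.22, and that of C9-C6, 0.24, are about the same. Expressed as progress, on average the two forming bonds stand at 24% of their change in bond order at the transition state. The double bond of partner B is part of the same event, and the analysis assigns it a C2-C6 bond order of 1.64. Regarding where the saddle point sits on the path, the blind forecast that the transition state would be early holds: this is an early transition state.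

Energies remain, and they need a convention: unless something else is named, an energy here is an electronic energy at ωB97M-V/def2-TZVP on geometries from B3LYP-D3(BJ)/def2-SVP in the gas phase, and a barrier is counted from the separated molecules. Start with what it costs to bend each molecule into shape, where the electronic distortion energy of partner A at B3LYP-D3(BJ)/def2-SVP in the gas phase, 10.6 kcal/mol, is larger than that of partner B, 6.2 kcal/mol. Set against these costs is an electronic interaction energy of -13.8 kcal/mol between the two distorted partners at the transition state at B3LYP-D3(BJ)/def2-SVP in the gas phase. The end of the path matters as well, and ring closure comes with a reaction energy of -76.5 kcal/mol in electronic energy between the separate, relaxed molecules of the two sides at ωB97M-V/def2-TZVP//B3LYP-D3(BJ)/def2-SVP in the gas phase. A different functional with the same large basis offers a barrier in electronic energy above the separated molecules at M06-2X/def2-TZVP//B3LYP-D3(BJ)/def2-SVP in the gas phase that comes to 5.6 kcal/mol. The answer to your question on height is a barrier in electronic energy above the separated molecules at ωB97M-V/def2-TZVP//B3LYP-D3(BJ)/def2-SVP in the gas phase that comes to 5.7 kcal/mol. Against that number, the blind forecast of 8.0 kcal/mol for the barrier in electronic energy above the separated molecules at ωB97M-V/def2-TZVP//B3LYP-D3(BJ)/def2-SVP in the gas phase was 2.3 kcal/mol too high.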